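Which bonds have to be made and broken in `C[C@@H:7]1[N:8]=[N:4][CH2:2][CH:9]=[C:6]1Br>>C/[CH:7]=[C:6](/Br)[CH:9]=[CH2:2].[N:8]#[N:4]`?

Two bonds have to break, C7-N8 and C2-N4, and each of them joins a ring carbon to a ring nitrogen. The step drawn here, read from left to right, is a retro-Diels-Alder loss of dinitrogen from a 3,6-dihydropyridazine to a diene.

Start with the reactant as drawn. It is a six-membered ring of four carbons and two nitrogens; going round it, the atoms are C7, N8, N4, C2, C9 and C6, and C6 closes back onto C7. The ring holds two double bonds, one between N8 and N4 and one between C9 and C6. C7 is a stereocentre and bears a methyl group and one hydrogen. C6 bears the bromine. C9 bears one hydrogen, and C2 is a methylene group between N4 and C9. The two carbons that lose a nitrogen neighbour are therefore C7 and C2, and they stand on either side of the C6-C9 unit.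

Four further bonds change, and all of them exist already in the reactant, as links between the same pairs of atoms. N4-N8 rises to a triple bond, and the two nitrogen atoms leave the ring as dinitrogen. C7-C6 rises to a double bond. C9-C2 rises to a double bond. C6-C9 drops to a single bond. No hydrogen changes its carbon, and the methyl group and the bromine keep theirs.

The ring is gone in the product, an open chain whose new features are the double bonds C7-C6 and C9-C2, with C2 now a terminal methylene group and the methyl group and the bromine drawn on opposite sides of C7-C6.

Both barriers count from the reactant at its lowest located minimum, at B3LYP-D3(BJ)/def2-SVP in the gas phase, with geometries and harmonic frequencies of that level; in this class one molecule passes through the saddle point. Vibrations keep half a quantum each even at absolute zero: the zero-point energy; its change on the way to the saddle point goes into the barrier. 13.1 kcal/mol in electronic energy, 11.0 kcal/mol with zero-point energy: a correction of -2.1 kcal/mol. Over 337 counted reactions of the class: a median of -1.8 kcal/mol, -2.0 kcal/mol to -1.6 kcal/mol for four in five. Taking 1.8 kcal/mol off the electronic barrier of each of these reactions gave the one with zero-point energy to within 0.2 kcal/mol in at least four cases in five: the margin to keep. What the median correction gives here, 11.3 kcal/mol, misses the computed 11.0 kcal/mol by 0.3 kcal/mol: outside the margin.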